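Two ketones take up hydrogen from ethanol, and they differ in one group. For the 1,3-dioxolan-2-yl member the reaction as drawn is `C[CH2:6][OH:9].FC(F)(F)[C:4](C1OCCO1)=[O:1]>>C[CH:6]=[O:9].FC(F)(F)[C@H:4](C1OCCO1)[OH:1]`. Ethanol, `C[CH2:6][OH:9]`, hands H6 from C6 to C4 and H9 from O9 to O1, which gives `C[CH:6]=[O:9]` and the alcohol `[OH:1][C@@H:4](C1OCCO1)C(F)(F)F`. Two bonds form, H6-C4 and H9-O1, and two break, H6-C6 and O9-H9. Meanwhile C6-O9 rises to a double bond and C4-O1 drops to a single bond. The ketone of the 3-furyl member is `[O:1]=[C:4](c1ccoc1)C(F)(F)F`. The trifluoromethyl group stays on C4 in both members, and the group that varies is bonded directly to C4, an atom that takes up a new bond. Both rings have five members. The 1,3-dioxolan-2-yl ring holds two oxygen atoms and is attached through the saturated carbon between them, and the 3-furyl ring holds one oxygen atom and is attached through a carbon of a ring double bond. What does the exchange of rings do to the barrier? What happens at each of the four reacting bonds, and what charge sits on C4?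

The setting, unless another is named: electronic energy, ωB97M-V/def2-TZVP//B3LYP-D3(BJ)/def2-SVP, the gas phase, with a barrier measured from the separated molecules. For the exchange of rings at C4, going from the 1,3-dioxolan-2-yl member to the 3-furyl member raises the barrier in electronic energy above the separated molecules at ωB97M-V/def2-TZVP//B3LYP-D3(BJ)/def2-SVP in the gas phase by 7.3 kcal/mol, from 20.1 kcal/mol to 27.4 kcal/mol.

Now the transition states. Bond orders are Wiberg bond orders in the IAO basis and charges are IAO charges, at B3LYP-D3(BJ)/def2-SVP. The optimised structures have 1.32 Å for H6-C4 and 1.30 Å for H9-O1 and 1.36 Å for H6-C6 and 1.11 Å for O9-H9 at the transition state of the 1,3-dioxolan-2-yl member, and 1.34 Å for H6-C4 and 1.22 Å for H9-O1 and 1.35 Å for H6-C6 and 1.17 Å for O9-H9 at the transition state of the 3-furyl member. The ring stands on C4, and the bond that forms at C4 is H6-C4, with H6-C6 as its partner on the way from C6. Across the pair, the two members are about the same in the H6-C4 distance, the H6-C6 distance, the charge on H6, the charge on C6, the charge on O9, the charge on H9 and the charge on O1, all at the transition state. The second hydrogen, H9, moves between O9 and O1. How long is the forming bond to O1? H9-O1 at the transition state of the 1,3-dioxolan-2-yl member, 1.30 Å, is longer than that bond at the transition state of the 3-furyl member, 1.22 Å. And the breaking bond to O9? O9-H9 at the transition state of the 3-furyl member, 1.17 Å, is longer than that bond at the transition state of the 1,3-dioxolan-2-yl member, 1.11 Å. How evenly do the four bonds change within each member? At the transition state of the 1,3-dioxolan-2-yl member, H9-O1 and O9-H9 are about equally far along, and H6-C6 and H6-C4 are about equally far along at the transition state of the 1,3-dioxolan-2-yl member. In the other member, at the transition state of the 3-furyl member, H6-C4, H9-O1, H6-C6 and O9-H9 are about equally far along. On the position along the path, the transition state is central in both members. At the atom that carries the ring, the charge on C4 at the transition state of the 3-furyl member, 0.21 e, is more positive than that at the transition state of the 1,3-dioxolan-2-yl member, 0.17 e.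

The step ends at the separate product molecules, and the reaction energy in electronic energy between the separate, relaxed molecules of the two sides at ωB97M-V/def2-TZVP//B3LYP-D3(BJ)/def2-SVP in the gas phase for the 3-furyl member, -2.5 kcal/mol, is higher than that for the 1,3-dioxolan-2-yl member, -12.3 kcal/mol. For comparison, the barrier in electronic energy above the separated molecules at B3LYP-D3(BJ)/def2-SVP in the gas phase for the 1,3-dioxolan-2-yl member, 10.0 kcal/mol, is lower than that for the 3-furyl member, 18.4 kcal/mol.

Does the barrier go along with the H9-O1 distance at the transition state?

In this pair the lower barrier in electronic energy above the separated molecules at ωB97M-V/def2-TZVP//B3LYP-D3(BJ)/def2-SVP in the gas phase goes with the longer H9-O1 distance at the transition state.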